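`C[c:3]1[n:6][n:8][n:4](-c2cccc(-c3cccc(Cl)c3)c2)[n:7]1`

The bonds to track are C3-N6, N4-N8, C3-N7 and N8-N6, all four in the labelled reaction `C[c:3]1[n:6][n:8][n:4](-c2cccc(-c3cccc(Cl)c3)c2)[n:7]1>>C[C:3]#[N+:7][N-:4]c1cccc(-c2cccc(Cl)c2)c1.[N:6]#[N:8]`. As drawn, from left to right, this step is a loss of dinitrogen from a 2,5-disubstituted tetrazole to a nitrile imine.

Start with the reactant, `C[c:3]1[n:6][n:8][n:4](-c2cccc(-c3cccc(Cl)c3)c2)[n:7]1`: one molecule, built around a five-membered ring of one carbon and four nitrogens. Going round the ring: C3, N6, N8, N4, N7, and back to C3. C3 carries a methyl group. N6, N8 and N7 carry no substituent. N4 carries the aryl group, and it's worth reading that one slowly: a benzene ring bound to N4 through one carbon, a second benzene ring at the meta position to that carbon, and a chlorine on the second ring, meta to the carbon that links the two rings. The two substituted ring atoms, C3 and N4, are not neighbours: N7 lies between them on one side, the pair N6 and N8 on the other.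

Two bonds break, C3-N6 and N4-N8. These are the two ring bonds that tie the pair N6 and N8 to the rest of the ring, so that pair comes out as one unit and the ring is open. Nothing joins two atoms that were apart in the ring: C3-N7 and N8-N6 are ring bonds already. N8-N6 is the bond of the small product, `N#N`, drawn there as a triple bond. The other product is `C[C:3]#[N+:7][N-:4]c1cccc(-c2cccc(Cl)c2)c1`, an open chain: C3 is triple-bonded to N7, N7 bears a formal positive charge, and N4 bears a formal negative charge. The methyl group is still on C3 and the aryl group still on N4.

B3LYP-D3(BJ)/def2-SVP, gas phase, for energies, geometries and harmonic frequencies alike; in this class one molecule passes through the saddle point, and both barriers count from the reactant at its lowest located minimum. The energy that vibrations keep at absolute zero, the zero-point energy, differs between starting point and saddle point: that difference is added. 39.0 kcal/mol in electronic energy, 35.4 kcal/mol with zero-point energy: a correction of -3.6 kcal/mol. In the 197 reactions counted for this class the median correction is -3.7 kcal/mol, four in five from -3.9 kcal/mol to -3.6 kcal/mol. Taking 3.7 kcal/mol off the electronic barrier of each of these reactions gave the one with zero-point energy to within 0.2 kcal/mol in at least four cases in five: the margin to keep. What the median correction gives here, 35.3 kcal/mol, misses the computed 35.4 kcal/mol by 0.1 kcal/mol: inside the margin.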